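`C[C@H:1]1[C:7](=O)[O:3][CH2:6][CH:5]=[C:4]1F>>C/[CH:1]=[C:4](\F)[CH:5]=[CH2:6].O=[C:7]=[O:3]`

`C[C@H:1]1[C:7](=O)[O:3][CH2:6][CH:5]=[C:4]1C(F)(F)F>>C/[CH:1]=[C:4](\C(F)(F)F)[CH:5]=[CH2:6].O=[C:7]=[O:3]`

As drawn, from left to right, either reaction is a retro-hetero-Diels-Alder loss of carbon dioxide from a 3,6-dihydro-2-pyranone to a diene.

Same in both: the ring and the way it comes apart. Each reactant is a six-membered cyclic ester with one double bond in the ring. Going round it: C1 carries the methyl group and is the stereocentre, C7 is the carbonyl carbon, O3 the ring oxygen, C6 a methylene, C5 a ring carbon with one hydrogen, and C4 its double-bond partner, joined back to C1. Two bonds break, C1-C7 and C6-O3, and nothing new links atoms that were apart. C1-C4 rises to a double bond. C5-C6 rises to a double bond. C4-C5 drops to a single bond. O3-C7 rises to a double bond.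

The one change is the group on C4: a fluorine atom in the fluoro member, a trifluoromethyl group in the trifluoromethyl member. Neither breaking bond ends on C4, but C4 is directly bonded to C1, one end of C1-C7, and both of its ring bonds change order. Products for each member: carbon dioxide, built from C7, O3 and the carbonyl oxygen, and an open-chain diene running from the methyl group through C1, C4 and C5 to C6, with the varied group on C4.

Which barrier is the lower is said only for gaps over 1.0 kcal/mol; the numbers compared are electronic energies in the gas phase; the energies at both levels rest on the geometries optimised at B3LYP-D3(BJ)/def2-SVP; both members' barriers are counted from the reactant at its lowest located minimum.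

At B3LYP-D3(BJ)/def2-SVP, the fluoro member has a barrier of 35.6 kcal/mol and the trifluoromethyl member one of 42.1 kcal/mol: the two lie 6.5 kcal/mol apart, and the fluoro member has the lower barrier.

For the fluoro member the barrier at B3LYP-D3(BJ)/def2-TZVP is 33.4 kcal/mol, for the trifluoromethyl member it is 40.3 kcal/mol; the fluoro member's is the lower by 6.9 kcal/mol.

Between B3LYP-D3(BJ)/def2-SVP and B3LYP-D3(BJ)/def2-TZVP the two barriers move by -2.2 kcal/mol (the fluoro member) and -1.8 kcal/mol (the trifluoromethyl member); taken as the trifluoromethyl member's barrier less the fluoro member's, the gap is +6.5 kcal/mol at B3LYP-D3(BJ)/def2-SVP and +6.9 kcal/mol at B3LYP-D3(BJ)/def2-TZVP, a move of 0.4 kcal/mol.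

With 387 pairs of 306 reactions of this class counted, barriers move by 3.0 kcal/mol in the median, gaps by 0.4 kcal/mol, each taken without its sign; in eight of ten pairs the gap moves by 0.8 kcal/mol at most; of the 267 pairs whose gap is called at B3LYP-D3(BJ)/def2-SVP, the order is kept at B3LYP-D3(BJ)/def2-TZVP by 244, turned round by none and too close to call for 23; the count holds this pair too.

Should a further pair of this class come up, the estimate of the gap at B3LYP-D3(BJ)/def2-TZVP is the gap at B3LYP-D3(BJ)/def2-SVP, to within 0.8 kcal/mol in eight cases of ten; against a gap's 0.4 kcal/mol, a barrier's own median move is 3.0 kcal/mol: twice as much or more; these numbers leave aside how near either level comes to the truth.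

Worked on this pair: a move of 0.4 kcal/mol, within the 0.8 kcal/mol that eight of ten keep; the pair's order holds: the fluoro member has the lower barrier at B3LYP-D3(BJ)/def2-SVP and at B3LYP-D3(BJ)/def2-TZVP.

How often such an estimate holds was counted on some computed cases of the class; for further cases it may hold less often.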